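Two reactions to keep straight. The methoxy member: `Cl[C:5]#[N+:3][N-:1]c1ccccc1.CO[C:4]#[CH:9]>>CO[c:4]1[n:1](-c2ccccc2)[n:3][c:5](Cl)[cH:9]1`. The methyl member: `Cl[C:5]#[N+:3][N-:1]c1ccccc1.C[C:4]#[CH:9]>>C[c:4]1[n:1](-c2ccccc2)[n:3][c:5](Cl)[cH:9]1`. One class holds both reactions shown: taken from left to right as drawn, either one is a 1,3-dipolar cycloaddition of a nitrile imine to an alkyne.

Same in both, left-hand side: the nitrile imine, with chlorine on C5, C5 triple-bonded to N3, N3 carrying the positive charge and bonded to N1, and N1 carrying the negative charge and the phenyl ring. Its partner is an alkyne with the triple bond C4-C9 and a hydrogen on C9. Same in both, right-hand side: one molecule, built on a ring of five atoms in the sequence N1, N3, C5, C9, C4, with chlorine on C5, phenyl on N1 and hydrogen on C9. The right-hand side has two bonds that the left-hand side lacks: C5-C9 and N1-C4. Gone are the two triple bonds, C5-N3 and C4-C9, each of those atom pairs now joined by a ring bond, and gone are the charges on N3 and N1. The one group that changes is the substituent on C4: a methoxy group, bonded through its oxygen, in the methoxy member; a methyl group in the methyl member. On the left-hand side it sits on the alkyne carbon C4, on the right-hand side on the ring carbon C4, between N1 and C9. Either way it stands directly on an atom whose bonds change.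

The reaction energies compared are electronic ones, from the single level B3LYP-D3(BJ)/def2-SVP; reactants and products keep their gas-phase structures, and the solvent model is applied to these in a single-point calculation; a reaction energy is, for both members, the difference between the separate, relaxed molecules of the two sides, left-hand side subtracted from right-hand side; which member has the lower, that is the more negative, reaction energy is said only for differences above 1.0 kcal/mol. The reaction energies in the gas phase are -120.4 kcal/mol (the methoxy member) and -111.4 kcal/mol (the methyl member), so that the methoxy member lies 9.0 kcal/mol lower. In a conductor-like polarizable continuum model of toluene the reaction energy of the methoxy member is -119.7 kcal/mol and that of the methyl member -111.0 kcal/mol; the difference comes to 8.7 kcal/mol, and the lower value belongs to the methoxy member. Run the methyl member's reaction forwards and the methoxy member's backwards, on paper: the energy of that exchange is the methyl member's reaction energy less the methoxy member's. Putting the conductor-like model of toluene in place of the gas phase shifts the methoxy member's reaction energy by +0.7 kcal/mol and the methyl member's by +0.4 kcal/mol; the difference was +9.0 kcal/mol and becomes +8.7 kcal/mol: a change of 0.3 kcal/mol. Within the class (190 counted pairs from 199 reactions), this change of medium shifts a reaction energy by 0.8 kcal/mol and the difference within a pair by 0.3 kcal/mol, median sizes; in eight pairs out of ten the difference changes by at most 0.7 kcal/mol; ranking is possible in the gas phase for 136 pairs: in the conductor-like model of toluene the ranking comes out the same in 126, opposite in none, too close to call in 10; this pair was itself counted for the class. In the case of one more pair from this class, carry the difference in the gas phase over unchanged; eight times out of ten the difference in the conductor-like model of toluene lies within 0.7 kcal/mol of that; in 126 of the 136 ranked pairs the lower member stays the same; one reaction energy alone shifts by 0.8 kcal/mol in the median, at least double the 0.3 kcal/mol of a difference; the 0.7 kcal/mol reflects how the differences scatter, not how accurate the continuum model is. Held against that rule, this pair's difference changes by 0.3 kcal/mol, within the rule's 0.7 kcal/mol; the methoxy member stays the lower member, in the gas phase and in the conductor-like model of toluene.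

How often such an estimate holds was counted on some computed cases of the class; for further cases it may hold less often.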